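Can you walk me through the step `Fc1cccc(-c2ccc[n:9][c:2]2[N:4]=[N+:8]=[N-:7])c1>>Fc1cccc(-c2ccc[n:9]3[n:7][n:8][n:4][c:2]23)c1` and tell me how high its barrier is?

Start with what sits around the reacting atoms. The reactant has a six-membered pyridine ring with one ring nitrogen, N9, which carries no substituent. Next to N9 stands C2, and C2 bears the azide group, a chain of three nitrogens: N4 is bonded to C2, N8 stands in the middle with a formal plus charge, and N7 is the end atom with a formal minus charge. On the other side of C2 lies the ring carbon that bears the fluorophenyl group, whose fluorine stands meta to the link between the two rings. None of the bonds of that group is among those that change.

Now walk along the atoms. From N9 you pass C2, N4 and N8 and arrive at N7, so the azide end and the ring nitrogen belong to one chain, and a bond from N7 back to N9 closes a ring. Turn to the product: N9-N7 is a new bond there, and N9 has three neighbours. C2-N4 gains double-bond character. No bond breaks as drawn and nothing leaves, so every atom of the reactant stands in the product. The product as drawn has no formal charges. It has a five-membered ring of four nitrogens and one carbon, fused to the six-membered ring, and the fluorophenyl group stays where it was. The open azide and the closed ring are the two ends of the path, and the height between them is what you asked about.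

No structure was relaxed in a solvent: each number there rests on single points at the gas-phase geometries and is set against the gas phase; energies are electronic, at B3LYP-D3(BJ)/def2-SVP, the barrier counted from the minimum at the reactant end of the path; 0.5 kcal/mol or less counts as about the same. In the calculation, the closure of the ring at N9 has a barrier of 19.5 kcal/mol in the gas phase. Acetonitrile lowers the barrier by 0.8 kcal/mol in the conductor-like model and lowers it by 1.6 kcal/mol in SMD. Toluene lowers the barrier by 0.4 kcal/mol in the conductor-like model and lowers it by 1.0 kcal/mol in SMD: the first counts as about the same as in the gas phase. Acetonitrile and toluene leave the barrier about where the other does, 0.4 kcal/mol apart, both in the conductor-like model. By charge is meant the IAO charge. The labelled atoms are the ring nitrogen N9, the ring carbon C2 and the azide nitrogens N4, N8 and N7, and the bonds that change at them are N9-N7, C2-N4, N4-N8 and N8-N7. Signs aside, the labelled atoms bear 0.33 e less charge at the transition state than at the reactant end of the path. In every 100 steps computed alike whose labelled atoms bear over 0.10 e less charge, signs aside, at the transition state, acetonitrile in the conductor-like model lowers the barrier in 31, raises it in 34 and leaves it about the same in 35: this step belongs to the 31 with the lower barrier; in SMD acetonitrile lowers this step's barrier.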